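The question is which bonds change in the step `N#Cc1cccc([CH2:4][CH2:2][O:5][CH:6]=[O:7])c1>>N#Cc1cccc([CH:4]=[CH2:2])c1.[O:5]=[CH:6][OH:7]` and what barrier the calculation finds for it. On the reacting carbon C4 sit a benzene ring, which carries a cyano group meta to C4, and two hydrogens, one of them H4; bonded to C4 is the methylene carbon C2, which bears O5 of a formate group. The rest of that group is C6, with its own hydrogen, joined to O5 by a single bond and to O7 by a double bond. The reactant `N#Cc1cccc([CH2:4][CH2:2][O:5][CH:6]=[O:7])c1` is an ester of formic acid, with a two-carbon chain between the benzene ring and O5.

As drawn, from left to right, this step is an ester pyrolysis (syn elimination of an acid from a carboxylic or carbonic ester).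

The one reactant gives two molecules: `[CH2:2]=[CH:4]c1cccc(C#N)c1`, a styrene that keeps the cyano group on its ring, and `[O:5]=[CH:6][OH:7]`, formic acid. The cyano group, the benzene ring and the hydrogen on C6 lie outside the bonds that change. H4-C4 breaks and H4-O7 forms, so the hydrogen passes from carbon to the carbonyl oxygen of the ester. C2-O5 breaks, and this parts the two-carbon chain from the formate group. C4-C2 rises to a double bond, which is the new vinyl group on the ring, with one hydrogen left on C4 and two on C2. O5-C6 rises to a double bond and C6-O7 drops to a single bond, so the two oxygens trade roles: O5 is now the carbonyl oxygen of the acid, and O7 is its hydroxyl oxygen, bearing the former H4. At the saddle point H4, C4, C2, O5, C6 and O7 form a ring of six atoms.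

Barriers from the reactant at its lowest located minimum, in electronic energy, in the gas phase, on geometries optimised at B3LYP-D3(BJ)/def2-SVP. From B3LYP/def2-SVP to B3LYP-D3(BJ)/def2-SVP this step's barrier goes from 45.9 kcal/mol to 45.5 kcal/mol: by -0.4 kcal/mol. The 151 steps of its class computed alike show -0.2 kcal/mol in the median for that change, eight of ten between -1.1 kcal/mol and +0.7 kcal/mol: this step lies inside that span. Between B3LYP/def2-SVP and B3LYP-D3(BJ)/def2-SVP the class's median move is small, -0.2 kcal/mol: on a next step of this class computed alike it is the allowance that counts: 0.9 kcal/mol around the barrier at B3LYP/def2-SVP with the median added, as in eight of ten or more of these steps. This step's own sum, 45.7 kcal/mol, misses its barrier at B3LYP-D3(BJ)/def2-SVP by 0.2 kcal/mol: within the allowance; without the median added the miss is 0.4 kcal/mol; this step is one of the 151 steps counted.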